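I start with what is drawn: `C/[N+:2]([CH2-:9])=[CH:5]\[C:6](C)=O.CC[C:4]#[C:1]C>>CC[C:4]1=[C:1](C)[CH2:9][N:2](C)[C@@H:5]1[C:6](C)=O`. One reactant is `C/[N+:2]([CH2-:9])=[CH:5]\[C:6](C)=O`. N2 carries a methyl group and stands between two carbons. C5 carries an acetyl group and one hydrogen. C9 is a bare methylene end. The other reactant is `CC[C:4]#[C:1]C`. C1 carries a methyl group and C4 carries an ethyl group. Two bonds form, C5-C4 and C9-C1. I read the product as `CCC1=C(C)CN(C)[C@@H]1C(C)=O`, a five-membered ring.

Now the one change. In the methylthio member the alkyne is `CS[C:4]#[C:1]C`. The methylthio group replaces ethyl on C4. I note the position: C4 is an atom that gains a new bond. The rest of the drawing stays as it was.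

What would one expect from that? The forecaster expected an alkyne with two alkyl groups to be a poor partner. It reasoned that bending the two alkyl ends out of line would cost a good deal of energy. The forecaster reasoned that a large polarizable sulfur atom would make the triple bond easier to deform. The forecaster also thought that sulfur would help C4 carry developing negative character. It expected the methylthio member to have the lower barrier and put a figure on the gap.

Here the level is ωB97M-V/def2-TZVP//B3LYP-D3(BJ)/def2-SVP in the gas phase, energies are told in electronic energy and a barrier is measured from the separated molecules, save where something else is named. The blind forecast that the methylthio member would have the lower barrier holds: the barrier in electronic energy above the separated molecules at ωB97M-V/def2-TZVP//B3LYP-D3(BJ)/def2-SVP in the gas phase for the ethyl member, 7.5 kcal/mol, is higher than that for the methylthio member, 6.2 kcal/mol. On the size of the gap, the blind forecast of 2.5 kcal/mol for the gap by which the methylthio member would lie below the other, both barriers taken in electronic energy above the separated molecules at ωB97M-V/def2-TZVP//B3LYP-D3(BJ)/def2-SVP in the gas phase, came out 1.2 kcal/mol too large, which counts as a hit.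

I fix the difference for the pair. Going from ethyl to methylthio on C4, the barrier in electronic energy above the separated molecules at ωB97M-V/def2-TZVP//B3LYP-D3(BJ)/def2-SVP in the gas phase of the methylthio member lies 1.3 kcal/mol below that of the ethyl member.

Now I look at the transition states. C4 carries the change. The next bond to ask about is C5-C4. C5-C4 at the transition state of the methylthio member, 2.67 Å, is longer than that bond at the transition state of the ethyl member, 2.53 Å.

Then I turn to the methylene end and to C9-C1. The bond orders are of Wiberg's kind, in the IAO basis, at B3LYP-D3(BJ)/def2-SVP. The two members are about the same in the C9-C1 distance and the mean share of their change in bond order that the two forming bonds have made, all at the transition state.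

I set the two forming bonds side by side inside each member. C5-C4 at the transition state of the ethyl member, 2.53 Å, is longer than C9-C1, 2.25 Å. C9-C1 at the transition state of the methylthio member, 2.27 Å, is shorter than C5-C4, 2.67 Å.

How evenly do the two bonds change? The synchronicity at the transition state of the methylthio member, 0.76, is smaller than that at the transition state of the ethyl member, 0.82.

Where on the path do these saddle points stand? The transition state is early in both members.

I go on to where the step ends, the ring itself. The reaction energy in electronic energy between the separate, relaxed molecules of the two sides at ωB97M-V/def2-TZVP//B3LYP-D3(BJ)/def2-SVP in the gas phase for the methylthio member, -76.5 kcal/mol, is lower than that for the ethyl member, -74.2 kcal/mol.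

I check the pair once more with the method that gave the geometries: the barrier in electronic energy above the separated molecules at B3LYP-D3(BJ)/def2-SVP in the gas phase for the ethyl member, 4.3 kcal/mol, is higher than that for the methylthio member, 1.4 kcal/mol.

Does the C5-C4 distance at the transition state go along with the barrier here?

In this pair the lower barrier in electronic energy above the separated molecules at ωB97M-V/def2-TZVP//B3LYP-D3(BJ)/def2-SVP in the gas phase goes with the longer C5-C4 distance at the transition state.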